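I start with what is drawn: `Cl[Si:7]Cl.Brc1ccc([SiH3:5])cc1>>Cl[SiH:7](Cl)[SiH2:5]c1ccc(Br)cc1`. Si7 carries two chlorine atoms and nothing else. Si5 sits on a benzene ring, with bromine at the opposite ring position, and it carries three hydrogens. H5 is the hydrogen that moves. Si7-Si5 forms. Si7-H5 forms. Si5-H5 breaks. On the right, Si7 holds both chlorine atoms, the former H5 and Si5.

The step drawn here, read from left to right, is an insertion of a silylene into the Si-H bond of a hydrosilane.

Now my questions. What number do I mean by the barrier of this step? What does each kind of energy make of it? What do other levels make of it on the same geometries? Where does the step end?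

I need my conventions now: here the level is ωB97M-V/def2-TZVP//B3LYP-D3(BJ)/def2-SVP in the gas phase, energies are told in electronic energy and a barrier is measured from the complex of the two partners, save where something else is named. The calculation gives a 21.2 kcal/mol barrier at ωB97M-V/def2-TZVP//B3LYP-D3(BJ)/def2-SVP in the gas phase, in electronic energy, above the complex of the two partners. That is my starting number.

Next I take the zero-point energy. I write down a 20.7 kcal/mol barrier at ωB97M-V/def2-TZVP//B3LYP-D3(BJ)/def2-SVP in the gas phase, in electronic energy with zero-point energy, above the complex of the two partners. I check the same move on the geometry's own level: at B3LYP-D3(BJ)/def2-SVP in the gas phase, electronic energy with zero-point energy in place of electronic energy moves the barrier, counted from the complex of the two partners, by 0.5 kcal/mol: the two values count as about the same.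

Enthalpy is my next stop. Here I have a 20.0 kcal/mol barrier at ωB97M-V/def2-TZVP//B3LYP-D3(BJ)/def2-SVP in the gas phase, in enthalpy, above the complex of the two partners. The same check: at B3LYP-D3(BJ)/def2-SVP in the gas phase, enthalpy in place of electronic energy lowers the barrier, counted from the complex of the two partners, by 1.2 kcal/mol.

On to free energy. With harmonic terms the saddle point sits at a 21.6 kcal/mol barrier at ωB97M-V/def2-TZVP//B3LYP-D3(BJ)/def2-SVP in the gas phase, in free energy (harmonic, 1 atm), above the complex of the two partners. Once more I check: at B3LYP-D3(BJ)/def2-SVP in the gas phase, free energy (harmonic, 1 atm) in place of electronic energy moves the barrier, counted from the complex of the two partners, by 0.4 kcal/mol: the two values count as about the same.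

Then I turn to the low modes. Their treatment leaves me with a 21.5 kcal/mol barrier at ωB97M-V/def2-TZVP//B3LYP-D3(BJ)/def2-SVP in the gas phase, in free energy (low modes after Grimme, 1 atm), above the complex of the two partners. I repeat the check: at B3LYP-D3(BJ)/def2-SVP in the gas phase, free energy (low modes after Grimme, 1 atm) in place of electronic energy moves the barrier, counted from the complex of the two partners, by 0.3 kcal/mol: the two values count as about the same.

One choice remains, the standard state. The standard state of a free energy for dissolved species is the fixed reference concentration at which each of them is counted. I switch to that reference and find a 21.6 kcal/mol barrier at ωB97M-V/def2-TZVP//B3LYP-D3(BJ)/def2-SVP in the gas phase, in free energy (harmonic, 1 M), above the complex of the two partners. Its partner entry is a 21.5 kcal/mol barrier at ωB97M-V/def2-TZVP//B3LYP-D3(BJ)/def2-SVP in the gas phase, in free energy (low modes after Grimme, 1 M), above the complex of the two partners.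

Now I keep the structures and change the method. Side by side, one set of structures, the saddle point and the minima on both sides as optimised at B3LYP-D3(BJ)/def2-SVP, gives a barrier in electronic energy above the complex of the two partners in the gas phase of 24.7 kcal/mol at B3LYP-D3(BJ)/def2-SVP, 22.2 kcal/mol at B3LYP-D3(BJ)/def2-TZVP, 16.2 kcal/mol at PBE0-D3(BJ)/def2-TZVP, 18.8 kcal/mol at ωB97X-D/def2-TZVP and 21.2 kcal/mol at ωB97M-V/def2-TZVP.

I take the shifts one at a time. Set against B3LYP-D3(BJ)/def2-SVP, B3LYP-D3(BJ)/def2-TZVP//B3LYP-D3(BJ)/def2-SVP lowers the barrier, counted from the complex of the two partners, by 2.5 kcal/mol; both barriers are in electronic energy in the gas phase. Next, set against B3LYP-D3(BJ)/def2-SVP, ωB97X-D/def2-TZVP//B3LYP-D3(BJ)/def2-SVP lowers the barrier, counted from the complex of the two partners, by 5.9 kcal/mol; both barriers are in electronic energy in the gas phase. And the third, set against B3LYP-D3(BJ)/def2-SVP, PBE0-D3(BJ)/def2-TZVP//B3LYP-D3(BJ)/def2-SVP lowers the barrier, counted from the complex of the two partners, by 8.5 kcal/mol; both barriers are in electronic energy in the gas phase.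

That leaves the end of the step. The step has a reaction energy of -25.8 kcal/mol at B3LYP-D3(BJ)/def2-SVP in the gas phase, in electronic energy, between the minima at the two ends of the path. It also has a reaction energy of -27.5 kcal/mol at ωB97M-V/def2-TZVP//B3LYP-D3(BJ)/def2-SVP in the gas phase, in electronic energy, between the minima at the two ends of the path.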